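Here is the step, `c1(cc[c:1]c(c1O)N(C(c1n[nH]nn1)=O)C[CH:8]=[CH2:5])OC>>c1(c(OC)cc[c:1]2c1N(C(c1n[nH]nn1)=O)C[C@H:8]2[CH2:5])O`: how high is its barrier, and how long is the new bond at the saddle point?

Let us read the groups off the drawing. C1 is the ring carbon with the unpaired electron. The ring carbon next to it carries the nitrogen, the hydroxyl group stands on the ring carbon beyond that, and the methoxy group comes next. The nitrogen bears the allyl group, in which C8 is the inner alkene carbon and C5 the terminal methylene, and also a carbonyl group joined to a tetrazole ring. C8-C1 forms, and C5-C8 becomes a single bond, which leaves the unpaired electron on C5.

The drawing shows a five-membered ring closure by an aryl radical on an allyl group.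

The forecaster reasoned that the unpaired electron sat in an in-plane orbital with no delocalisation to lose, which should make the addition easy and the transition state early. It argued that the acyl group on nitrogen would push the allyl group out of the aryl plane and close to the geometry for attack. Some barrier should still come from the non-ideal angle of approach and from weak contacts given up in the reactant. The forecaster inferred that the forming C8-C1 bond should stay long, though the tether should compress it somewhat.

Now the geometry. The optimised structure has a C8-C1 distance of 2.31 Å at the saddle. The forecast of 2.31 Å for C8-C1 turned out right to the printed digit. The alkene bond shows C5-C8 of length 1.32 Å at the path's start and a C5-C8 distance of 1.34 Å at the saddle.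

What about the height? The measure is gas-phase electronic energy, from the starting minimum. The energies and structures were taken from a neural network potential named OrbMol v2. The step needs a barrier of 3.1 kcal/mol. The blind guess of 5.5 kcal/mol for the barrier came out 2.4 kcal/mol too high. The path was traced from one initial conformer.

In the new ring, the computation shows C8-C1 of length 1.52 Å at the path's end and, outside the ring, a C5-C8 distance of 1.48 Å at the product end. For the whole step, the balance is a reaction energy of -34.1 kcal/mol from start to end of the path. The potential was built to copy ωB97M-V/def2-TZVPD.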